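Student: How do I work through this reaction between two silicon compounds, starting from nothing but the structures?

Tutor: Start with the bonds in `C[Si:2]Cl.CC(C)[SiH3:5]>>CC(C)[SiH2:5][Si@@H:2](C)Cl`: Si2-Si5 and Si2-H5 have to be made, and Si5-H5 has to be broken. The step drawn here, read from left to right, is an insertion of a silylene into the Si-H bond of a hydrosilane. The silylene in this step bears a chlorine atom on its silicon.

Now read the drawing atom by atom, beginning on the left. In `C[Si:2]Cl` the atom Si2 holds a methyl group and a chlorine atom. That gives it two bonds to neighbours, and it carries no hydrogen. In `CC(C)[SiH3:5]` the atom Si5 holds an isopropyl group and three hydrogens, and H5 is the one of those three that moves. The other two hydrogens on Si5 stay where they are in the drawing, and the isopropyl group stays too.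

Turn to the right side. In `CC(C)[SiH2:5][Si@@H:2](C)Cl` the atom Si2 has four bonds: to its methyl group, to its chlorine atom, to Si5 and to the former H5. Those are four different neighbours. The atom Si5 also has four bonds: to the isopropyl group, to its two remaining hydrogens and to Si2. The two silicon atoms are now joined directly, and the former H5 sits on Si2 in place of Si5. Every change in the drawing therefore happens among just three atoms, and those are the ones to watch.

We need two conventions for the numbers. Here energies are given in electronic energy at B3LYP-D3(BJ)/def2-SVP in the gas phase and a barrier is counted from the complex of the two partners, unless something else is named. For the bonds, bond orders are Wiberg bond orders in the IAO basis.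

Now walk along the path from the reactant end, with your eye on Si2, Si5 and H5. 27% of the way along the stretch of the path in which the bonds change, the electronic energy at B3LYP-D3(BJ)/def2-SVP in the gas phase lies 3.0 kcal/mol above the complex of the two partners; Si2-Si5 measures 2.77 Å (bond order 0.25), Si2-H5 measures 1.94 Å (0.25), Si5-H5 measures 1.53 Å (0.70).

Where does the transition state lie? The transition state is reached at 64% of the stretch of the path in which the bonds change.

How high does it stand? The calculation finds an 8.9 kcal/mol barrier at B3LYP-D3(BJ)/def2-SVP in the gas phase, in electronic energy, above the complex of the two partners, and beside it stands a 7.5 kcal/mol barrier at ωB97M-V/def2-TZVP//B3LYP-D3(BJ)/def2-SVP in the gas phase, in electronic energy, above the complex of the two partners.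

How far have the three bonds come at that point? At the transition state the three forming and breaking bonds stand, on average, at 55% of their change in bond order; under 40% counts as early and over 60% as late, so it is central; the per cent of the stretch measures something else, the place on the way. The path has a single stage.

Now go on toward the product side and look again at Si2-Si5, Si2-H5 and Si5-H5. 97% of the way along the stretch of the path in which the bonds change, the electronic energy at B3LYP-D3(BJ)/def2-SVP in the gas phase lies 3.3 kcal/mol below the complex of the two partners; Si2-Si5 measures 2.32 Å (bond order 0.91), Si2-H5 measures 1.54 Å (0.86), Si5-H5 measures 2.29 Å (0.06).

From the point at 97% of that stretch the energy has 36.9 kcal/mol yet to fall to the minimum at the product end of the path. The step as drawn has a reaction energy of -40.2 kcal/mol at B3LYP-D3(BJ)/def2-SVP in the gas phase, in electronic energy, between the minima at the two ends of the path.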